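In `C/[N+:10]([CH2-:6])=[CH:5]/c1ccccc1` the nitrogen N10 carries a methyl group and stands between two carbons: C6, a methylene end with a formal negative charge, and C5, which bears a phenyl group and a double bond to N10. In `C/[N+:10]([CH2-:6])=[CH:5]/[C:2](C)=[O:1]` an acetyl group stands on C5 in place of the phenyl group, and the rest is the same. The partner in both members is chloroacetylene, `Cl[C:9]#[CH:7]`, with chlorine on C9 and hydrogen on C7.

Drawn whole, the phenyl member reads `C/[N+:10]([CH2-:6])=[CH:5]/c1ccccc1.Cl[C:9]#[CH:7]>>C[N:10]1[CH2:6][CH:7]=[C:9](Cl)[C@H:5]1c1ccccc1`. Two bonds form, C5-C9 and C6-C7, and the product has a five-membered ring. So the group that varies sits on C5, an atom that gains a bond.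

What should that group do to the barrier? From the structures one would expect the filled frontier orbital of the molecule around N10 to set the barrier. The forecaster reasoned that the acetyl group would pull density toward O1 and lower that orbital. The phenyl group was thought to conjugate with C5 without draining charge, and it should keep that orbital higher. The forecaster concluded that the phenyl member would lie below the other, and it guessed a size for the gap.

Unless the sentence names something else, read every energy as electronic energy at ωB97M-V/def2-TZVP on geometries from B3LYP-D3(BJ)/def2-SVP in the gas phase and every barrier as measured from the separated molecules. On the direction of the effect, the blind forecast that the phenyl member would have the lower barrier holds: the barrier in electronic energy above the separated molecules at ωB97M-V/def2-TZVP//B3LYP-D3(BJ)/def2-SVP in the gas phase for the phenyl member, 1.1 kcal/mol, is lower than that for the acetyl member, 5.7 kcal/mol. The blind forecast of 2.5 kcal/mol for the gap by which the phenyl member would lie below the other, both barriers taken in electronic energy above the separated molecules at ωB97M-V/def2-TZVP//B3LYP-D3(BJ)/def2-SVP in the gas phase, came out 2.1 kcal/mol too small.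

Between the two members, the barrier in electronic energy above the separated molecules at ωB97M-V/def2-TZVP//B3LYP-D3(BJ)/def2-SVP in the gas phase of the phenyl member lies 4.6 kcal/mol below that of the acetyl member.

What do the two transition states look like? The bond orders are of Wiberg's kind, in the IAO basis, at B3LYP-D3(BJ)/def2-SVP. Across the pair, the transition state is early in both members, and the two members are about the same in the mean share of their change in bond order that the two forming bonds have made and the synchronicity, all at the transition state. In the acetyl member the transition state is s-cis: the carbonyl group on C5 has its oxygen on the same side of its bond to C5 as the double bond C5-N10.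

The group stands on C5. The next bond to ask about is C5-C9. Across the two transition states, C5-C9 at the transition state of the acetyl member, 2.51 Å, is shorter than that bond at the transition state of the phenyl member, 2.56 Å. At the methylene end stands C6-C7, and C6-C7 at the transition state of the phenyl member, 2.50 Å, is longer than that bond at the transition state of the acetyl member, 2.42 Å.

How do the two new bonds compare inside each member? For the acetyl group, C5-C9 at the transition state of the acetyl member, 2.51 Å, is longer than C6-C7, 2.42 Å, and C6-C7 and C5-C9 are about equally far along at the transition state of the acetyl member. For the phenyl group, C6-C7 at the transition state of the phenyl member, 2.50 Å, is shorter than C5-C9, 2.56 Å, and at the transition state of the phenyl member, C6-C7 and C5-C9 are about equally far along.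

Where does each step end? The acetyl member closes to `CC(=O)[C@H]1C(Cl)=CCN1C`, the phenyl member to `CN1CC=C(Cl)[C@H]1c1ccccc1`. In the calculation, the reaction energy in electronic energy between the separate, relaxed molecules of the two sides at ωB97M-V/def2-TZVP//B3LYP-D3(BJ)/def2-SVP in the gas phase for the acetyl member, -76.2 kcal/mol, is higher than that for the phenyl member, -93.5 kcal/mol.

Does the C6-C7 distance at the transition state go along with the barrier here?

In this pair the lower barrier in electronic energy above the separated molecules at ωB97M-V/def2-TZVP//B3LYP-D3(BJ)/def2-SVP in the gas phase goes with the longer C6-C7 distance at the transition state.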